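`CCC/[C:9](C)=[S+:3]/[O-:7].FC(F)C[C:1]#[CH:6]`

On the board stands a ring of five reacting atoms, C9, S3, O7, C1 and C6, and the step that closes it is `CCC/[C:9](C)=[S+:3]/[O-:7].FC(F)C[C:1]#[CH:6]>>CCC[C@:9]1(C)[S:3][O:7][C:1](CC(F)F)=[CH:6]1`. The step drawn here, read from left to right, is a 1,3-dipolar cycloaddition of a sulfine (a thiocarbonyl oxide) to an alkyne. This sulfine has two forms, and this step starts from the one with the larger group on carbon across from the oxygen; its barrier and reaction energy count from that form alone.

Let us take the left side apart. The sulfine `CCC/[C:9](C)=[S+:3]/[O-:7]` has a carbon, C9, that carries a methyl group and a propyl group and is joined to S3; S3 in turn is joined to O7, with a formal positive charge on S3 and a formal negative charge on O7. The alkyne `[CH:6]#[C:1]CC(F)F` offers a terminal carbon, C6, with its one hydrogen, and an inner carbon, C1, which bears a difluoroethyl chain. The sulfine brings three of the reacting atoms, C9, S3 and O7, and the alkyne brings two, C1 and C6.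

Now the right side. The product `CCC[C@@:9]1(C)[CH:6]=[C:1](CC(F)F)[O:7][S:3]1` shows C9 with four different neighbours: the propyl group, the methyl group, S3 and C6. In the drawn product the ring runs C9, S3, O7, C1, C6 and back to C9. Two bonds form, C9-C6 and O7-C1. As drawn, C9-S3 drops to a single bond, and C6-C1 is triple on the left and double on the right.

We now walk from the reactant end toward the product end. The level is B3LYP-D3(BJ)/def2-SVP in the gas phase, the energies are given in electronic energy and a barrier is counted from the complex of the two partners, unless something else is named. By bond order is meant the Wiberg bond order in the IAO basis.

We keep our eyes on the pairs C9 and C6, O7 and C1. The point at 4% of the stretch of the path in which the bonds change has an electronic energy at B3LYP-D3(BJ)/def2-SVP in the gas phase of 11.9 kcal/mol above the complex of the two partners, with 2.54 Å for C9-C6 (bond order 0.07), 2.59 Å for O7-C1 (0.06).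

Where does the transition state lie? The transition state comes at 35% of the stretch of the path in which the bonds change. The calculation puts the climb to that saddle point at a 20.3 kcal/mol barrier above the complex of the two partners, in electronic energy at B3LYP-D3(BJ)/def2-SVP in the gas phase. Beside it on the board goes a 26.7 kcal/mol barrier above the complex of the two partners, in electronic energy at ωB97M-V/def2-TZVP//B3LYP-D3(BJ)/def2-SVP in the gas phase. Is this transition state early or late? Early or late is judged here by the bond orders: on average the two forming bonds have come 31% of their way at the transition state (early under 40%, late over 60%), which makes it early; the place on the way, in per cent of the stretch, is a second measure.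

We turn again to C9-C6 and O7-C1. The point at 51% of the stretch of the path in which the bonds change has an electronic energy at B3LYP-D3(BJ)/def2-SVP in the gas phase of 15.9 kcal/mol above the complex of the two partners, with 1.93 Å for C9-C6 (bond order 0.63), 2.12 Å for O7-C1 (0.44). The path goes on beyond the point at 51% of that stretch: the energy there is still 68.4 kcal/mol above the minimum at the product end of the path. The calculation has a -52.5 kcal/mol reaction energy between the minima at the two ends of the path, in electronic energy at B3LYP-D3(BJ)/def2-SVP in the gas phase.

Do C9-C6 and O7-C1 change together or one after the other? Along the path C9-C6 changes before O7-C1. C9-C6 is half changed at 43% of the stretch of the path in which the bonds change, and O7-C1 is half changed at 58% of that stretch. Oxidised sulfur needs a larger basis than def2-SVP. On the same geometries the more reliable ωB97M-V/def2-TZVP gives this step a reaction energy of -45.3 kcal/mol.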